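Notes for later: what "the barrier" means for this one saddle point. Structures first: `COC/[CH:2]=[N+:4]1/CCC(=O)[N-:9]1.N#CC[N:3]=[CH2:8]>>COC[C@H:2]1[N:4]2CCC(=O)[N:9]2[N:3](CC#N)[CH2:8]1`. The ring of the left-hand molecule holds five atoms, one of them a carbonyl carbon. C2 sits outside that ring, carries a methoxymethyl group and one hydrogen, and is double-bonded to N4. N4 bears the formal plus charge. N9 is bonded to N4 and to the carbonyl carbon, and it bears the formal minus charge. In the other molecule the methylene end C8 is double-bonded to N3, and N3 carries the cyanomethyl group. Two bonds form, C2-C8 and N9-N3, and a new ring closes through C2, N4, N9, N3 and C8. C2-N4 drops to a single bond, and C8-N3 drops to a single bond.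

As drawn, from left to right, this step is a 1,3-dipolar cycloaddition of an azomethine imine to an imine. This way round is one of two ways in which these two partners could add; calculation alone does not settle which way such partners take in an experiment.

How high is the climb to the saddle point? And how many numbers can honestly go by the name of that climb? Convention to pin down: what follows is electronic energy at ωB97M-V/def2-TZVP on geometries from B3LYP-D3(BJ)/def2-SVP in the gas phase, with each barrier counted from the separated molecules, wherever nothing else is named. In the calculation the saddle point carries a barrier that comes to 13.9 kcal/mol above the separated molecules, in electronic energy at ωB97M-V/def2-TZVP//B3LYP-D3(BJ)/def2-SVP in the gas phase.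

Now the kinds of energy, one at a time. Zero-point energy brings a barrier that comes to 16.3 kcal/mol above the separated molecules, in electronic energy with zero-point energy at ωB97M-V/def2-TZVP//B3LYP-D3(BJ)/def2-SVP in the gas phase. Enthalpy comes next, with a barrier that comes to 15.4 kcal/mol above the separated molecules, in enthalpy at ωB97M-V/def2-TZVP//B3LYP-D3(BJ)/def2-SVP in the gas phase. The free energy of activation is the free-energy difference between the transition state and the reactants in their standard state, the quantity that enters a rate constant. The harmonic treatment brings a barrier that comes to 30.4 kcal/mol above the separated molecules, in free energy (harmonic, 1 atm) at ωB97M-V/def2-TZVP//B3LYP-D3(BJ)/def2-SVP in the gas phase. The treatment of the low modes brings a barrier that comes to 30.7 kcal/mol above the separated molecules, in free energy (low modes after Grimme, 1 atm) at ωB97M-V/def2-TZVP//B3LYP-D3(BJ)/def2-SVP in the gas phase. With the other standard state, the step has a barrier that comes to 28.8 kcal/mol above the separated molecules, in free energy (low modes after Grimme, 1 M) at ωB97M-V/def2-TZVP//B3LYP-D3(BJ)/def2-SVP in the gas phase.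

From where is all this counted? The saddle point also carries a barrier that comes to 21.6 kcal/mol above the complex of the two partners, in electronic energy at ωB97M-V/def2-TZVP//B3LYP-D3(BJ)/def2-SVP in the gas phase. The same zero in free energy brings a barrier that comes to 23.9 kcal/mol above the complex of the two partners, in free energy (low modes after Grimme, 1 M) at ωB97M-V/def2-TZVP//B3LYP-D3(BJ)/def2-SVP in the gas phase. Counted from the complex of the two partners the barrier in electronic energy at B3LYP-D3(BJ)/def2-SVP in the gas phase is 10.9 kcal/mol higher than counted from the separated molecules. The depth of the complex is no sharp number here: in a double-zeta basis close partners borrow each other's basis functions, and that lowers both the complex and the transition state by a few kcal/mol against the separated molecules.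

Where does the step lead? The step has a reaction energy of -7.8 kcal/mol between the minima at the two ends of the path, in electronic energy at ωB97M-V/def2-TZVP//B3LYP-D3(BJ)/def2-SVP in the gas phase. It also shows a reaction energy of -4.9 kcal/mol between the minima at the two ends of the path, in electronic energy at B3LYP-D3(BJ)/def2-SVP in the gas phase.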